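A forecaster working blind could see the structures of the two molecules, the bonds that change, the level and the medium, and it could see no number of the calculation. Two identical ketenes, each bearing a thiophene ring, meet in this step: `O=[C:2]=[CH:4]c1cccs1.C(c1cccs1)=[C:3]=[O:7]>>O=[C:2]1[C@@H:4](c2cccs2)/[C:3](=C/c2cccs2)[O:7]1`. As drawn, from left to right, this step is a [2+2] cycloaddition of two ketenes to a 4-alkylidene beta-lactone (the diketene type). Partner A is `O=C=Cc1cccs1`, which bears C2 and C4, and partner B is `O=C=Cc1cccs1`, which bears C3 and O7. The drawn product has a four-membered lactone ring. C4 keeps its thiophene ring in that product, and C3 carries an exocyclic double bond to the carbon that holds the other thiophene ring. The new bonds C4-C3 and C2-O7 form. C4-C2 drops to a single bond, and so does C3-O7.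

The forecaster pictured C4 as the nucleophilic end of partner A and C3 as the electrophilic centre of partner B. It reasoned that C4 would attack C3 first and that O7 would then close onto C2. The forecaster expected C4-C3 to be far more advanced than C2-O7 at the transition state. The forecaster concluded that the transition state would be central overall because C4-C3 would have formed substantially and C2-O7 little. Lost ketene conjugation and lost coplanarity of the aryl rings should set the height of the barrier from the complex, and charge stabilization should offset part of that cost.

The geometry comes first. The optimised structure has C4-C3 measuring 1.68 Å at the transition state. The forecast of 2.05 Å for C4-C3 came out 0.37 Å too long. The same geometry has C2-O7 measuring 2.60 Å. The forecast of 2.50 Å for C2-O7 came out 0.10 Å too short, which counts as a hit. The path ends with C4-C3 measuring 1.51 Å at the product end of the path and C2-O7 measuring 1.40 Å.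

The charges are IAO charges and the bond orders are of Wiberg's kind, in the IAO basis, at B3LYP-D3(BJ)/def2-SVP. How far have the bonds come? The two new bonds carry a bond order of 0.67 for C4-C3 at the transition state and a bond order of 0.10 for C2-O7. The ketene units retain a bond order of 1.17 for C4-C2 and a bond order of 1.55 for C3-O7. C4-C3 stands at 68% of its change in bond order, and C2-O7 stands at 10% of its change in bond order. On average the two forming bonds stand at 39% of their change in bond order, and the calculation adds a synchronicity of 0.25 at the transition state. The blind forecast that the transition state would be central does not hold: the transition state is early.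

Next comes the flow of charge. Partner A has given up 0.43 e of charge at the transition state, and partner B has taken up 0.43 e of charge at the transition state. The frontier orbitals of the two partners come next: the gap from the HOMO of partner A to the LUMO of partner B at B3LYP-D3(BJ)/def2-SVP, 4.1 eV, and the gap from the HOMO of partner B to the LUMO of partner A at B3LYP-D3(BJ)/def2-SVP, 4.1 eV, are about the same.

The energies remain. Barriers are counted from the complex of the two partners; unless something else is named they are given in electronic energy, in the gas phase, at ωB97M-V/def2-TZVP//B3LYP-D3(BJ)/def2-SVP. In the calculation, the electronic distortion energy of partner A at B3LYP-D3(BJ)/def2-SVP in the gas phase, 12.7 kcal/mol, is smaller than that of partner B, 28.8 kcal/mol. Alongside these stands an electronic interaction energy of -28.5 kcal/mol between the two distorted partners at the transition state at B3LYP-D3(BJ)/def2-SVP in the gas phase. The step as a whole has a reaction energy in electronic energy between the minima at the two ends of the path at ωB97M-V/def2-TZVP//B3LYP-D3(BJ)/def2-SVP in the gas phase that comes to -23.6 kcal/mol. How high is the climb? On the geometries optimised at B3LYP-D3(BJ)/def2-SVP, the saddle point's and those of the minima on both sides, the barrier in electronic energy above the complex of the two partners in the gas phase comes to 22.2 kcal/mol at B3LYP-D3(BJ)/def2-SVP, 22.1 kcal/mol at B3LYP-D3(BJ)/def2-TZVP, 23.7 kcal/mol at M06-2X/6-311+G(d,p), 23.3 kcal/mol at ωB97X-D/6-311+G(d,p) and 23.3 kcal/mol at ωB97M-V/def2-TZVP. The blind forecast of 20.0 kcal/mol for the barrier in electronic energy above the complex of the two partners at ωB97M-V/def2-TZVP//B3LYP-D3(BJ)/def2-SVP in the gas phase came out 3.3 kcal/mol too low.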